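`C[C@:2]1(c2c(F)c(F)c(F)c(F)c2F)[CH2:3][C:7](=O)[O:5]1>>C[C:2](c1c(F)c(F)c(F)c(F)c1F)=[CH2:3].O=[C:7]=[O:5]`

`CCC[C@@:2]1(C)[CH2:3][C:7](=O)[O:5]1>>CCC[C:2](C)=[CH2:3].O=[C:7]=[O:5]`

Each of the two reactions drawn here, read from left to right, is a loss of carbon dioxide from a beta-lactone ([2+2] cycloreversion to an alkene).

Both reactions start from the same four-membered ring, made up of C2, C3, C7 and O5. C7 is the carbonyl carbon of the lactone, bonded to C3 and O5 and carrying an exocyclic oxygen through a double bond. O5 is the ring oxygen, bridging C7 and C2. C3 is a methylene carbon between C2 and C7, and C2 carries no hydrogen and holds a methyl group in both members.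

The same two ring bonds break in both reactions: C3-C7 and C2-O5, which lie opposite each other in the ring. No bond forms between atoms that were unbonded. C2-C3 rises to a double bond, and O5-C7 rises to a double bond.

The members differ in one group. In the pentafluorophenyl member, the other substituent on C2 is a benzene ring with fluorine on all five of its remaining positions, joined to C2 through one ring carbon. In the propyl member, the same position holds a straight chain of three carbons, joined to C2 through its terminal carbon. This group stands directly on C2, one of the reacting atoms of the lactone ring.

Each reaction gives carbon dioxide, which contains C7, O5 and the carbonyl oxygen. The other product is an alkene with C3 as its terminal methylene and with the methyl group and the varied group both on C2.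

For either member a barrier is the height above the reactant at its lowest located minimum; a gap is called only where it is larger than 1.0 kcal/mol; both levels use one set of geometries, optimised at B3LYP-D3(BJ)/def2-SVP; every barrier below is an electronic energy in the gas phase.

At B3LYP-D3(BJ)/def2-SVP the barrier is 33.6 kcal/mol for the pentafluorophenyl member and 33.5 kcal/mol for the propyl member; the gap, 0.1 kcal/mol, is too close to call.

At ωB97M-V/def2-TZVP the calculation gives 40.5 kcal/mol for the pentafluorophenyl member and 38.0 kcal/mol for the propyl member; between the two lies a gap of 2.5 kcal/mol, the propyl member being the lower.

The barriers move by +6.9 kcal/mol for the pentafluorophenyl member and by +4.5 kcal/mol for the propyl member between B3LYP-D3(BJ)/def2-SVP and ωB97M-V/def2-TZVP: the gap (the propyl member's barrier less the pentafluorophenyl member's) goes from -0.1 kcal/mol to -2.5 kcal/mol and so moves by 2.4 kcal/mol.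

Across 196 counted pairs of 106 reactions in this class, the median size of a barrier's move is 6.1 kcal/mol, that of a gap's move 0.8 kcal/mol; 2.0 kcal/mol or less is the move of eight gaps in ten; of the 151 pairs whose gap is called at B3LYP-D3(BJ)/def2-SVP, the order at ωB97M-V/def2-TZVP is the same in 119, the reverse in 4 and too close to call in 28; this pair is one of those counted.

Where a further pair of the class comes in, take the gap at B3LYP-D3(BJ)/def2-SVP as the estimate of the gap at ωB97M-V/def2-TZVP, usually to within 2.0 kcal/mol; the barriers themselves move at least twice as far: 6.1 kcal/mol in the median against 0.8 kcal/mol; these numbers are on the change of level alone, not on how true either level is.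

Here the gap moves by 2.4 kcal/mol, which is beyond the allowance of 2.0 kcal/mol; the order of the two is too close to call at B3LYP-D3(BJ)/def2-SVP and called at ωB97M-V/def2-TZVP, with the propyl member the lower.

How often such an estimate holds was counted on some computed cases of the class; for further cases it may hold less often.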